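What can be read off the drawings before any energy is asked for? In `Br[c:9]1[cH:6][cH:7]o[cH:1]1` the bromine sits on C9, next to the reacting end C1, while C7 at the other end carries only hydrogen and has C6 as its neighbour; the ring oxygen joins C1 and C7. In `O=C1C=C(F)C(=O)[CH:8]=[CH:5]1` the atoms C5 and C8 each stand beside a carbonyl group, and the fluorine sits on the other alkene of the ring. C7-C8 forms and C1-C5 forms, C6-C9 rises to a double bond, C5-C8, C1-C9 and C6-C7 drop to single bonds, and the product is `O=C1C(F)=CC(=O)[C@H]2[C@@H]1[C@@H]1C=C(Br)[C@H]2O1`. The reacting atoms make a ring of six at the saddle point, and the approach is exo.

How high should the climb be? The forecaster reasoned that the furan would have to give up the stabilisation of its ring on the way up. It thought that the bromine would leave the diene poorer in electrons. The forecaster judged the quinone a strong partner, since two carbonyl groups flank its reacting alkene. From this one would expect a barrier of middling height. For the energy released, the forecaster expected the same loss of ring stabilisation to keep the adduct from lying low.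

An energy needs its convention: what follows is electronic energy at ωB97M-V/def2-TZVP on geometries from B3LYP-D3(BJ)/def2-SVP in the gas phase wherever nothing else is named, with each barrier counted from the separated molecules. For this saddle point the calculation finds a barrier of 14.2 kcal/mol in electronic energy above the separated molecules at ωB97M-V/def2-TZVP//B3LYP-D3(BJ)/def2-SVP in the gas phase. On the height, the blind forecast of 14.0 kcal/mol for the barrier in electronic energy above the separated molecules at ωB97M-V/def2-TZVP//B3LYP-D3(BJ)/def2-SVP in the gas phase lies 0.2 kcal/mol under the calculated value and counts as a hit. The blind forecast of -12.0 kcal/mol for the reaction energy in electronic energy between the separate, relaxed molecules of the two sides at ωB97M-V/def2-TZVP//B3LYP-D3(BJ)/def2-SVP in the gas phase lies 2.7 kcal/mol over the calculated value.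

Which kind of energy is meant? With vibrations counted, going from electronic energy to electronic energy with zero-point energy at B3LYP-D3(BJ)/def2-SVP in the gas phase raises the barrier, counted from the separated molecules, by 1.1 kcal/mol. Next, going from electronic energy to enthalpy at B3LYP-D3(BJ)/def2-SVP in the gas phase moves the barrier, counted from the separated molecules, by 0.7 kcal/mol, which counts as about the same. Then comes the free energy: going from electronic energy to free energy (harmonic, 1 atm) at B3LYP-D3(BJ)/def2-SVP in the gas phase raises the barrier, counted from the separated molecules, by 14.4 kcal/mol. The standard state of a free energy for dissolved species fixes each species at a concentration of one mole per litre in place of a gas at one atmosphere. With that state and the low modes treated, the same saddle point carries a barrier of 27.6 kcal/mol in free energy (low modes after Grimme, 1 M) above the separated molecules at ωB97M-V/def2-TZVP//B3LYP-D3(BJ)/def2-SVP in the gas phase.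

What do other levels say on the same geometries? Side by side, the barrier in electronic energy above the separated molecules in the gas phase, always with the saddle point and the minima on both sides as optimised at B3LYP-D3(BJ)/def2-SVP, comes to 11.1 kcal/mol at B3LYP-D3(BJ)/def2-SVP, 10.5 kcal/mol at B3LYP-D3(BJ)/6-31G(d), 9.5 kcal/mol at PBE0-D3(BJ)/def2-TZVP, 12.8 kcal/mol at ωB97X-D/def2-SVP and 14.2 kcal/mol at ωB97M-V/def2-TZVP. And a surrounding medium? In the one case, going from the gas phase to the SMD (solvation model based on density) continuum model of toluene at B3LYP-D3(BJ)/def2-SVP, in electronic energy, moves the barrier, counted from the separated molecules, by 0.4 kcal/mol, which counts as about the same. In the other, going from the gas phase to the SMD (solvation model based on density) continuum model of acetonitrile at B3LYP-D3(BJ)/def2-SVP, in electronic energy, moves the barrier, counted from the separated molecules, by 0.3 kcal/mol, which counts as about the same.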